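`O(C[CH:4]=[CH2:1])c1c(NCC(=O)N2CCC(CC2)NS(=O)(=O)C=C)cc(c([c:7]1)Cl)Cl`

C1-C7 and C1-C4 are the two bonds to watch in this step: `O(C[CH:4]=[CH2:1])c1c(NCC(=O)N2CCC(CC2)NS(=O)(=O)C=C)cc(c([c:7]1)Cl)Cl>>N(CC(=O)N1CCC(NS(=O)(=O)C=C)CC1)c1c2OC[CH:4][CH2:1][c:7]2c(c(Cl)c1)Cl`. As drawn, C1-C7 forms, nothing breaks, and C1-C4 drops to a single bond. The drawing shows an attack of an aryl radical on an allyl group that makes a six-membered ring. What sits at these atoms? C7 is the aryl carbon with the unpaired electron in the reactant, flanked by a ring carbon bearing chlorine and another bearing the ether oxygen. C1 is the methylene end of the allyl group, and C4 is its inner alkene carbon, which carries the unpaired electron in the product. The vinyl group on the sulfonyl stays as drawn on both sides.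

A careful reader wants three things known before saying anything more. How close do C1 and C7 stand at the transition state? Has C1-C4 stretched there? And what does the step cost? The yardstick for C1-C4 is the reactant, which has a C1-C4 separation of 1.32 Å at the path's start. The calculation returns C1-C7 at 2.33 Å in the transition state, beside C1-C4 measuring 1.34 Å at the transition state. For comparison, the closed ring has C1-C7 at 1.51 Å at the end of the path and a C1-C4 distance of 1.48 Å at the end of the path.

Now the cost. For this question, the zero is the path's first minimum, in gas-phase free energy (Grimme's treatment of low modes, at 298 K and 1 atm). Energies and structures were taken from OrbMol v2 (a neural network potential). How high is the climb? The computation shows a 12.4 kcal/mol barrier. And where does the step finish? Computed for it is a -33.5 kcal/mol reaction energy between the path's two minima. A single starting conformer lies behind the barrier. The potential stands in for ωB97M-V in def2-TZVPD.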